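A: The forecaster's first thought went to the ring in this step: `CCC[c:8]1[n:7][n:3](C)[c:4](=O)[o:6]1>>CCC[C:8]#[N+:7][N-:3]C.O=[C:4]=[O:6]`.

B: Read the drawing for me before we talk about energies.

A: The left side is a five-membered ring. Going round it, the atoms are C8, N7, N3, C4 and O6. A propyl group stands on C8, a methyl group stands on N3, and C4 carries a second oxygen outside the ring. On the right, C8 is joined to N7 by a triple bond, N7 bears a plus charge and N3 bears a minus charge. C4 and O6 leave in the small molecule. Two bonds break, C8-O6 and N3-C4.

B: Give the step its name, then.

A: The step drawn here, read from left to right, is a loss of carbon dioxide from a 1,3,4-oxadiazol-2(3H)-one to a nitrile imine.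

B: What did the forecaster make of the ring?

A: The forecaster judged the ring stable, with a strong carbon-oxygen bond and an amide-like N3-C4 linkage. It reasoned that the nitrile imine would be a reactive fragment with weak stabilisation. It expected no help by conjugation from the propyl group or the methyl group.

B: Was there anything on the other side of the ledger?

A: The forecaster reasoned that forming carbon dioxide would help the free energy of reaction but only partly that of the transition state. The ring was therefore expected to resist opening.

B: And which ring bond should stretch further on the way up?

A: The forecaster reasoned that C8-O6 should stretch further, since this would let C8-N7 gain triple-bond character and let O6 begin its double bond to C4. The amide-like N3-C4 bond was expected to stay shorter.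

B: And the overall look of the transition state?

A: The forecaster pictured both ring bonds stretched and neither of them broken. That should make the transition state central.

B: Now the calculation. Start with the energy of the whole step, then the climb.

A: Energies are given in free energy (low modes after Grimme, 1 M) at ωB97M-V/def2-TZVP//B3LYP-D3(BJ)/def2-SVP in the gas phase, unless something else is named, and a barrier is counted from the minimum at the reactant end of the path. For the whole step the calculation gives a reaction energy in free energy (low modes after Grimme, 1 M) between the minima at the two ends of the path at ωB97M-V/def2-TZVP//B3LYP-D3(BJ)/def2-SVP in the gas phase that comes to 43.0 kcal/mol. The climb itself is a barrier in free energy (low modes after Grimme, 1 M) above the minimum at the reactant end of the path at ωB97M-V/def2-TZVP//B3LYP-D3(BJ)/def2-SVP in the gas phase that comes to 54.9 kcal/mol. The blind forecast of 36.0 kcal/mol for the barrier in free energy (low modes after Grimme, 1 M) above the minimum at the reactant end of the path at ωB97M-V/def2-TZVP//B3LYP-D3(BJ)/def2-SVP in the gas phase came out 18.9 kcal/mol too low.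

B: On to the geometry. What happens to the ring oxygen's bond to the propyl-bearing carbon?

A: The optimised structures have C8-O6 at 1.36 Å at the reactant end of the path and then C8-O6 at 2.50 Å at the transition state. The forecast of 2.00 Å for C8-O6 came out 0.50 Å too short.

B: And the other ring bond?

A: Here the structures have N3-C4 at 1.37 Å at the reactant end of the path and then N3-C4 at 1.64 Å at the transition state. The forecast of 1.85 Å for N3-C4 came out 0.21 Å too long.

B: What do the electrons look like at that point?

A: Charges are IAO charges and bond orders are Wiberg bond orders in the IAO basis, at B3LYP-D3(BJ)/def2-SVP. The two breaking bonds appear as C8-O6 with a bond order of 0.11 at the transition state and N3-C4 with a bond order of 0.65. Beside them stand C8-N7 with a bond order of 2.27, C4-O6 with a bond order of 1.57 and N7-N3 with a bond order of 1.25.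

B: Where do the charges sit on the atoms of the breaking bonds?

A: The ring oxygen goes from -0.31 e on O6 at the reactant end of the path to -0.54 e on O6 at the transition state. The methyl-bearing nitrogen has -0.07 e on N3 at the reactant end of the path and then -0.14 e on N3 at the transition state.

B: How far along is each breaking bond, then?

A: C8-O6 stands at 90% of its change in bond order, and N3-C4 stands at 45% of its change in bond order. On average the two breaking bonds stand at 68% of their change in bond order. The calculation also has a synchronicity of 0.67 at the transition state. Along the path the bonds change in one stage.

B: So where on the path does the saddle point stand?

A: The blind forecast that the transition state would be central does not hold: the transition state is late.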